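Look at the groups that the drawing puts on the reacting atoms: `CC[C:9](=[O:7])/[C:5](c1ccccn1)=[C:2](/C)[O:8][SiH3:6]>>CC/[C:9]([O:7][SiH3:6])=[C:5](\c1ccccn1)[C:2](C)=[O:8]`. C9 carries an ethyl group. C5 carries a pyridine ring, joined through the ring carbon next to the ring nitrogen. C2 carries a methyl group. The silyl group, with silicon atom Si6 and three hydrogens, is bonded to O8.

The step drawn here, read from left to right, is a 1,5-shift of a silyl group between the two oxygens of a silyl enol ether of a 1,3-dicarbonyl compound.

What is the reactant, then? It is one neutral molecule built around the carbon chain C9, C5, C2. C9 is a ketone carbon, with a double bond to O7 and a single bond to C5. C5 and C2 share a double bond. O8 is bonded to C2 and to Si6, and this end of the chain is the silyl enol ether. Walk from O7 to O8 and you pass three carbons: C9, C5 and C2.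

Which bonds change? O7-Si6 forms and O8-Si6 breaks. Those are the two bonds made or lost outright. Along the chain, the drawn double bonds change places: C9-C5 rises to a double bond, C2-O8 rises to a double bond, O7-C9 drops to a single bond, and C5-C2 drops to a single bond. Each oxygen stays on its carbon: O7 on C9, O8 on C2. The ethyl group, the methyl group and the pyridine ring stay where they were, and no bond inside the ring changes.

What is new in the product? Si6 now stands on O7, at the end of the chain that bears the ethyl group, and C2 is now a ketone carbon bearing the methyl group.

Both barriers are electronic energies in the gas phase, counted from the reactant at its lowest located minimum, on geometries from B3LYP-D3(BJ)/def2-SVP.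

At B3LYP-D3(BJ)/def2-SVP this step's barrier is 4.7 kcal/mol, at B3LYP-D3(BJ)/def2-TZVP 4.8 kcal/mol: a move by +0.1 kcal/mol.

Over 96 steps of the class, computed alike, that change has a median of +0.7 kcal/mol; its middle eight tenths run from +0.2 kcal/mol to +1.4 kcal/mol: this step lies under the lower end of that span.

For a next step of this class computed alike: add the class's median to the barrier at B3LYP-D3(BJ)/def2-SVP and allow for 0.7 kcal/mol: in eight of ten or more of these steps the sum lay that near the barrier at B3LYP-D3(BJ)/def2-TZVP.

On this step itself 4.7 kcal/mol with the median added gives 5.4 kcal/mol, 0.6 kcal/mol from the 4.8 kcal/mol at B3LYP-D3(BJ)/def2-TZVP: within that allowance; that allowance is the span's longer side: a step can lie beyond the nearer end of the span and within the allowance; with nothing added the two barriers lie 0.1 kcal/mol apart; this step is one of the 96 steps counted.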